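Which bonds change between the named atoms of this step, what difference do two kinds of calculation make to its barrier, where does that difference stand among steps of its class, and what allowance belongs to a next step of the class? The step is drawn as `C[CH:2](C)[C:6](C)(C)[NH:9][CH2:3]N>>C[C-:6](C)/[NH+:9]=[CH:3]\N.C[CH2:2]C`, and its reacting atoms carry these groups: C3 is a methylene carbon that bears H3, a second hydrogen, an amino group and N9; N9 bears one hydrogen and links C3 to C6; C6 is a quaternary carbon with two methyl groups, N9 and C2; C2 bears two methyl groups, one hydrogen and C6. Its class: steps of two public data sets, computed anew, in which bonds between the same elements form, break and change their order in the same pattern. The reactant `C[CH:2](C)[C:6](C)(C)[NH:9][CH2:3]N` is one open-chain molecule, a diamine with both nitrogens on C3 and a branched group of six carbons on N9. No ring is drawn on either side of the reaction. Two bonds break and one forms. C6-C2 breaks, and the molecule comes apart into two products. C3-H3 breaks and C2-H3 forms, so H3 passes from C3 to C2. These two carbons are not bonded to each other in the reactant: N9 and C6 stand between them along the chain. The part around C2 leaves as propane, `C[CH2:2]C`, with H3 as a new hydrogen on C2. The other product, `C[C-:6](C)/[NH+:9]=[CH:3]\N`, is neutral overall and carries two formal charges: a negative one on C6, which now bears its two methyl groups and N9, and a positive one on N9, which is now doubly bonded to C3, while C3 keeps one hydrogen and the amino group. Geometries from B3LYP-D3(BJ)/def2-SVP; on them electronic energies in the gas phase, barriers from the minimum at the reactant end of the path. Between M06-2X/def2-TZVP and ωB97M-V/def2-TZVP this step's barrier moves by +0.6 kcal/mol: from 83.8 kcal/mol to 84.4 kcal/mol. Of its class 79 steps are computed alike: for them that move has a median of +0.4 kcal/mol, and eight of ten lie between -0.1 kcal/mol and +0.8 kcal/mol: this step lies inside that span. Between M06-2X/def2-TZVP and ωB97M-V/def2-TZVP the class's median move is small, +0.4 kcal/mol: on a next step of this class computed alike it is the allowance that counts: 0.5 kcal/mol around the barrier at M06-2X/def2-TZVP with the median added, as in eight of ten or more of these steps. This step's own sum, 84.2 kcal/mol, misses its barrier at ωB97M-V/def2-TZVP by 0.2 kcal/mol: within the allowance; without the median added the miss is 0.6 kcal/mol; this step is one of the 79 steps counted.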